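The forecaster thought first of a ring closure of a triene chain, on seeing `C=C/C=C\C(=C)c1ccncc1` set beside `C1=CCCC(c2ccncc2)=C1`. The structures as drawn allow that reading. In the labelled reactant `c1cc([C:1](/[CH:6]=[CH:5]\[CH:8]=[CH2:7])=[CH2:3])ccn1` six carbon atoms stand in a row: C3, C1, C6, C5, C8 and C7. The two ends, C3 and C7, are methylene groups, and C1 carries the pyridyl ring. In the product `c1cc([C:1]2=[CH:6][CH:5]=[CH:8][CH2:7][CH2:3]2)ccn1` a new bond, C7-C3, closes a six-membered carbocycle. C1-C3, C5-C6 and C7-C8 each drop to a single bond. C6-C1 and C8-C5 each rise to a double bond.

For the barrier, the forecaster reasoned from the parent cyclisation of an unsubstituted triene. It reasoned that the pyridyl group on an internal carbon would stay conjugated on both sides of the step, so that the group should shift the barrier only slightly. The two unsubstituted methylene ends were expected to add no penalty of their own and no polar effect. If anything, the forecaster thought the aryl group might ease the closure a little by stabilising a delocalised transition state.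

For the geometry, the forecaster pictured a long forming bond at the saddle point, with the chain expected to be still open. The forecaster argued that the reaction should release energy, that the new bond should remain distant from its final length and that the conjugation should be largely retained. From these points the forecaster concluded that the transition state would lie before the midpoint of the path.

The calculation can now be followed in the same order, beginning with the shape of the path: the path has a single stage, and the saddle point carries a single imaginary frequency of 530i cm-1. A convention is needed for the energies: what follows is electronic energy at ωB97M-V/def2-TZVP on geometries from B3LYP-D3(BJ)/def2-SVP in the gas phase wherever nothing else is named, with each barrier counted from the minimum at the reactant end of the path. The closure of the ring has a barrier in electronic energy above the minimum at the reactant end of the path at ωB97M-V/def2-TZVP//B3LYP-D3(BJ)/def2-SVP in the gas phase that comes to 23.3 kcal/mol. On this quantity, the blind forecast of 28.0 kcal/mol for the barrier in electronic energy above the minimum at the reactant end of the path at ωB97M-V/def2-TZVP//B3LYP-D3(BJ)/def2-SVP in the gas phase came out 4.7 kcal/mol too high. The step as a whole comes with a reaction energy of -26.8 kcal/mol in electronic energy between the minima at the two ends of the path at ωB97M-V/def2-TZVP//B3LYP-D3(BJ)/def2-SVP in the gas phase.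

The new bond is the next matter. The optimised saddle point has a C7-C3 distance of 2.27 Å at the transition state, to be set against a C7-C3 distance of 1.53 Å at the product end of the path. The blind forecast of 2.15 Å for C7-C3 at the transition state came out 0.12 Å too short, which counts as a hit.

How far has the reorganisation of the chain come at that geometry? A word on definitions: the bond orders are of Wiberg's kind, in the IAO basis and the charges are IAO charges, at B3LYP-D3(BJ)/def2-SVP. The terminal carbons are joined by a C7-C3 bond order of 0.42 at the transition state, and C7-C3 has covered 41% of the way to its product bond order. Along the chain the calculation finds a C7-C8 bond order of 1.50, a C5-C6 bond order of 1.47 and a C1-C3 bond order of 1.43. The remaining two links of the chain show a C8-C5 bond order of 1.40 and a C6-C1 bond order of 1.34. The charges at the chain ends are -0.27 e on C7 at the reactant end of the path and -0.27 e on C7 at the transition state. The other terminus carries -0.27 e on C3 at the reactant end of the path and -0.27 e on C3 at the transition state. As to the position of the saddle point along the path, the blind forecast that the transition state would be early does not hold: the saddle point is central.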